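A: Take the bonds to be made and broken in `Fc1c(F)c(F)c([C@@H:7]2[CH2:2][C:1](c3ccccc3)=[N:9]2)c(F)c1F>>Fc1c(F)c(F)c(/[CH:7]=[N:9]\[C:1](c2ccccc2)=[CH2:2])c(F)c1F`. C2-C7 breaks, and no new bond forms between atoms that were apart. C2-C1 rises to a double bond, N9-C7 rises to a double bond, and C1-N9 drops to a single bond.

B: So the four-membered ring of the reactant opens to a chain?

A: The step drawn here, read from left to right, is a four-electron ring opening of a 1-azetine.

B: What sits on the reacting atoms?

A: C7 bears a hydrogen and the pentafluorophenyl ring, C1 bears the phenyl ring, and C2 is a methylene carbon. N9 links C1 to C7.

B: Before the numbers: by bond order is meant the Wiberg bond order in the IAO basis, by charge the IAO charge, at B3LYP-D3(BJ)/def2-SVP. How far has C2-C7 stretched at the transition state, and how much of that bond is left there?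

A: For the distance, the calculation has a C2-C7 distance of 1.57 Å at the reactant end of the path and a C2-C7 distance of 2.16 Å at the transition state. The same structure carries a C2-C7 bond order of 0.52. C2-C7 stands at 49% of its change in bond order.

B: And the neighbours in the ring?

A: Around the ring stand a C2-C1 bond order of 1.28, an N9-C7 bond order of 1.32 and a C1-N9 bond order of 1.51.

B: Does either end of the breaking bond take up charge on the way?

A: C2 carries -0.29 e on C2 at the reactant end of the path and -0.34 e on C2 at the transition state. C7 carries 0.01 e on C7 at the reactant end of the path and 0.05 e on C7 at the transition state.

B: Where between reactant and product does this structure lie, and do the bonds change in one go?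

A: The saddle point is central. Along the path the bonds change in one stage.

B: How high is the climb, and where does the step end?

A: Barriers are counted from the minimum at the reactant end of the path; unless something else is named they are given in electronic energy, in the gas phase, at ωB97M-V/def2-TZVP//B3LYP-D3(BJ)/def2-SVP. Here the calculation gives a barrier in electronic energy above the minimum at the reactant end of the path at ωB97M-V/def2-TZVP//B3LYP-D3(BJ)/def2-SVP in the gas phase that comes to 40.7 kcal/mol. The step ends with a 2.8 kcal/mol reaction energy in electronic energy between the minima at the two ends of the path at ωB97M-V/def2-TZVP//B3LYP-D3(BJ)/def2-SVP in the gas phase.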